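`CN[c:7]1[n:9][nH:8]c[cH:3]1`

Two bonds to one hydrogen carry this step: C7-H3 forms and C3-H3 breaks. The reactant is `CNc1cc[nH]n1`, written with labels as `CN[c:7]1[n:9][nH:8]c[cH:3]1`. In it H3 sits on the ring carbon C3, and C3 is bonded directly to C7, the ring carbon that bears the methylamino group and is also bonded to the ring nitrogen N9.

The product is `CN[C@H]1[C+]=CN[N-]1`, with labels `CN[C@@H:7]1[N-:9][NH:8]C=[C+:3]1`. Here the former H3 stands on C7, which now has four partners. C3 is drawn with a positive formal charge and N9 with a negative one. N8 keeps its own hydrogen throughout. The hydrogen therefore moves from one carbon to its direct neighbour, and H3, C3 and C7 are the reacting atoms; at the transition state they form a ring of three atoms.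

Several things are open. How high does the energy stand while H3 is shared between the two carbons? Where along the path does the transition state lie? How far have the two bonds to H3 come when it is reached? And what is left of the climb at the product end of the stretch?

Two conventions are needed for what comes. On the bonds, charges are IAO charges and bond orders are Wiberg bond orders in the IAO basis. On the energies, what follows is electronic energy at B3LYP-D3(BJ)/def2-SVP in the gas phase wherever nothing else is named, with each barrier counted from the minimum at the reactant end of the path.

The place to look is the middle of the stretch, where H3 stands between its old carbon and its new one. What are the two distances there, and what has it cost? The calculation gives this situation: at 51% of the stretch of the path in which the bonds change the electronic energy at B3LYP-D3(BJ)/def2-SVP in the gas phase is 89.5 kcal/mol above the minimum at the reactant end of the path, with C7-H3 at 1.27 Å (bond order 0.45), C3-H3 at 1.37 Å (0.41).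

Does the exchange run in separate phases? According to the calculation, along the path the bonds change in one stage. For each bond there is also a midpoint of its own. For the new bond, C7-H3 reaches half of its change at 49% of the stretch of the path in which the bonds change. For the old bond, C3-H3 reaches half of its change at 44% of that stretch.

The next question is where the top of the path is found. In the calculation, the transition state lies at 78% of that stretch. As for its character, judged by how far the bond changes have come, the transition state is late. For the two bonds to H3 there, the calculation finds that at the transition state, C3-H3 and C7-H3 are about equally far along.

How high is that top? The calculation gives a 93.0 kcal/mol barrier in electronic energy above the minimum at the reactant end of the path at B3LYP-D3(BJ)/def2-SVP in the gas phase. A second treatment on the same geometries gives a 90.2 kcal/mol barrier in electronic energy above the minimum at the reactant end of the path at ωB97M-V/def2-TZVP//B3LYP-D3(BJ)/def2-SVP in the gas phase.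

What remains is the product end of the stretch. There the thing to look at is the former H3 on C7, the gap that has opened to C3, and the energy that goes with this arrangement of charges on C3 and N9. By the calculation, at 98% of the stretch of the path in which the bonds change the electronic energy at B3LYP-D3(BJ)/def2-SVP in the gas phase is 92.7 kcal/mol above the minimum at the reactant end of the path, with C7-H3 at 1.14 Å (bond order 0.79), C3-H3 at 1.87 Å (0.08).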